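The nitrone `CC/[CH:1]=[N+:4](/C)[O-:6]` carries an ethyl group on C1 and a methyl group on N4, and O6 is bonded to N4. The alkyne `c1coc([C:8]#[CH:7])n1` has a hydrogen on C7 and an oxazole ring on C8. The whole step is drawn as `CC/[CH:1]=[N+:4](/C)[O-:6].c1coc([C:8]#[CH:7])n1>>CC[C@H:1]1[N:4](C)[O:6][C:8](c2ncco2)=[CH:7]1`. The step drawn here, read from left to right, is a 1,3-dipolar cycloaddition of a nitrone to an alkyne. Two bonds form, C1-C7 and O6-C8, while C1-N4 drops to a single bond and C7-C8 drops from a triple to a double bond. The product has a five-membered ring with one double bond inside it, and the oxazole ring stays on C8.

The forecaster reasoned that the oxazole ring would lower the alkyne orbitals and activate the triple bond toward the nitrone. The forecaster argued that an alkyne would lose more of its pi stabilization than an alkene (a mistake, since an alkyne gives up just one of its two pi bonds while an alkene gives up its only one) and would have to bend a linear system, and it expected a barrier somewhat above that of an activated alkene. The forecaster thought that trading a carbon-carbon pi bond and a carbon-nitrogen pi bond for two sigma bonds would make the step exothermic, and it reasoned that consuming the triple bond would give a larger driving force than an alkene would give.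

The level is ωB97M-V/def2-TZVP//B3LYP-D3(BJ)/def2-SVP in the gas phase, the energies are given in electronic energy and a barrier is counted from the separated molecules, unless something else is named. The climb to the saddle point comes out as a 12.6 kcal/mol barrier at ωB97M-V/def2-TZVP//B3LYP-D3(BJ)/def2-SVP in the gas phase, in electronic energy, above the separated molecules. The blind forecast of 15.0 kcal/mol for the barrier in electronic energy above the separated molecules at ωB97M-V/def2-TZVP//B3LYP-D3(BJ)/def2-SVP in the gas phase lies 2.4 kcal/mol over the calculated value.

With zero-point energy included, the calculation shows a 13.2 kcal/mol barrier at ωB97M-V/def2-TZVP//B3LYP-D3(BJ)/def2-SVP in the gas phase, in electronic energy with zero-point energy, above the separated molecules. In enthalpy the same saddle point presents a 13.0 kcal/mol barrier at ωB97M-V/def2-TZVP//B3LYP-D3(BJ)/def2-SVP in the gas phase, in enthalpy, above the separated molecules. As a free energy it appears as a 25.2 kcal/mol barrier at ωB97M-V/def2-TZVP//B3LYP-D3(BJ)/def2-SVP in the gas phase, in free energy (harmonic, 1 atm), above the separated molecules. With the low modes treated after Grimme, the saddle point stands at a 26.4 kcal/mol barrier at ωB97M-V/def2-TZVP//B3LYP-D3(BJ)/def2-SVP in the gas phase, in free energy (low modes after Grimme, 1 atm), above the separated molecules. The standard state used for dissolved species is unit molar concentration, and a free energy counted this way refers every species to that concentration. The molar standard state brings a 23.3 kcal/mol barrier at ωB97M-V/def2-TZVP//B3LYP-D3(BJ)/def2-SVP in the gas phase, in free energy (harmonic, 1 M), above the separated molecules. Combined with the Grimme treatment of the low modes, it brings a 24.5 kcal/mol barrier at ωB97M-V/def2-TZVP//B3LYP-D3(BJ)/def2-SVP in the gas phase, in free energy (low modes after Grimme, 1 M), above the separated molecules. For the level of the geometries, going from electronic energy to free energy (low modes after Grimme, 1 M) at B3LYP-D3(BJ)/def2-SVP in the gas phase raises the barrier, counted from the separated molecules, by 11.9 kcal/mol.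

The same geometries then serve for a comparison of levels: with the saddle point and the minima on both sides kept as optimised at B3LYP-D3(BJ)/def2-SVP, the barrier in electronic energy above the separated molecules in the gas phase comes to 7.0 kcal/mol at B3LYP-D3(BJ)/def2-SVP, 6.1 kcal/mol at B3LYP-D3(BJ)/6-31G(d), 12.3 kcal/mol at M06-2X/6-311+G(d,p), 14.0 kcal/mol at ωB97X-D/def2-TZVP and 12.6 kcal/mol at ωB97M-V/def2-TZVP. Against the level of the geometries, in electronic energy in the gas phase, the change from B3LYP-D3(BJ)/def2-SVP to B3LYP-D3(BJ)/6-31G(d)//B3LYP-D3(BJ)/def2-SVP moves the barrier, counted from the separated molecules, by 0.9 kcal/mol: the two values count as about the same. Likewise, in electronic energy in the gas phase, the change from B3LYP-D3(BJ)/def2-SVP to M06-2X/6-311+G(d,p)//B3LYP-D3(BJ)/def2-SVP raises the barrier, counted from the separated molecules, by 5.3 kcal/mol. In the same comparison, in electronic energy in the gas phase, the change from B3LYP-D3(BJ)/def2-SVP to ωB97X-D/def2-TZVP//B3LYP-D3(BJ)/def2-SVP raises the barrier, counted from the separated molecules, by 7.0 kcal/mol.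

Solvent enters last. At B3LYP-D3(BJ)/def2-SVP, in electronic energy, a conductor-like polarizable continuum model of toluene in place of the gas phase raises the barrier, counted from the separated molecules, by 1.2 kcal/mol. Next, at B3LYP-D3(BJ)/def2-SVP, in electronic energy, a conductor-like polarizable continuum model of acetonitrile in place of the gas phase raises the barrier, counted from the separated molecules, by 2.0 kcal/mol. Then, at B3LYP-D3(BJ)/def2-SVP, in electronic energy, the SMD (solvation model based on density) continuum model of acetonitrile in place of the gas phase raises the barrier, counted from the separated molecules, by 1.2 kcal/mol.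

The path ends in the ring product. The geometry level gives a -41.7 kcal/mol reaction energy at B3LYP-D3(BJ)/def2-SVP in the gas phase, in electronic energy, between the minima at the two ends of the path. The calculation shows a -45.6 kcal/mol reaction energy at ωB97M-V/def2-TZVP//B3LYP-D3(BJ)/def2-SVP in the gas phase, in electronic energy, between the minima at the two ends of the path. The separate molecules give a -52.0 kcal/mol reaction energy at ωB97M-V/def2-TZVP//B3LYP-D3(BJ)/def2-SVP in the gas phase, in electronic energy, between the separate, relaxed molecules of the two sides. The blind forecast of -40.0 kcal/mol for the reaction energy in electronic energy between the separate, relaxed molecules of the two sides at ωB97M-V/def2-TZVP//B3LYP-D3(BJ)/def2-SVP in the gas phase lies 12.0 kcal/mol over the calculated value.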